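Student: If somebody quotes me the barrier of this rearrangement, what number am I being given?

Tutor: Look at the drawing before any number. The reactant `C1CCN(/[CH:4]=[CH:7]/[O:9][CH2:5][CH:1]=[CH2:6])C1` carries a pyrrolidine nitrogen on C4, and C4 is doubly bonded to C7. C7 bears the ether oxygen O9, which is tied to the methylene C5 of an allyl group, with C1 in its middle and C6 at its open end. On the way to `C1CCN([C@@H:4]([CH2:6][CH:1]=[CH2:5])[CH:7]=[O:9])C1`, C4-C6 forms and O9-C5 breaks. C7-O9 rises to a double bond, as does C5-C1. C4-C7 drops to a single bond, as does C1-C6. The reacting atoms form a ring of six atoms at the saddle point, and its shape is a boat.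

What would one say from the structures alone? The forecaster reasoned that the nitrogen lone pair feeds the double bond next to it and should help the vinyl part carry the developing charge separation. It thought that this would bring the climb below that of an unsubstituted parent, and that the boat arrangement would push it back up. For the reaction energy, the forecaster expected the usual drive from the new carbonyl group. It reasoned that the conjugation of nitrogen with the alkene would be given up in the product, and that this should trim the release.

Now a convention is needed: unless something else is named, an energy here is an electronic energy at ωB97M-V/def2-TZVP on geometries from B3LYP-D3(BJ)/def2-SVP in the gas phase, and a barrier is counted from the reactant at its lowest located minimum. With that zero the saddle point has a barrier in electronic energy above the reactant at its lowest located minimum at ωB97M-V/def2-TZVP//B3LYP-D3(BJ)/def2-SVP in the gas phase that comes to 32.3 kcal/mol. On the height of the climb, the blind forecast of 30.0 kcal/mol for the barrier in electronic energy above the reactant at its lowest located minimum at ωB97M-V/def2-TZVP//B3LYP-D3(BJ)/def2-SVP in the gas phase came out 2.3 kcal/mol too low. The two sides of the equation are separated by a reaction energy of -17.7 kcal/mol in electronic energy between the separate, relaxed molecules of the two sides at ωB97M-V/def2-TZVP//B3LYP-D3(BJ)/def2-SVP in the gas phase. The blind forecast of -14.0 kcal/mol for the reaction energy in electronic energy between the separate, relaxed molecules of the two sides at ωB97M-V/def2-TZVP//B3LYP-D3(BJ)/def2-SVP in the gas phase came out 3.7 kcal/mol too high.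

There is a second starting point. Following the path back from the saddle point leads to a minimum of its own, and counting from it yields a barrier in electronic energy above the minimum at the reactant end of the path at ωB97M-V/def2-TZVP//B3LYP-D3(BJ)/def2-SVP in the gas phase that comes to 32.3 kcal/mol.

Then the method can be changed while the geometries stay as they are: the barrier in electronic energy above the reactant at its lowest located minimum in the gas phase, always with the saddle point and the minima on both sides as optimised at B3LYP-D3(BJ)/def2-SVP, comes to 23.4 kcal/mol at B3LYP-D3(BJ)/def2-SVP, 31.8 kcal/mol at M06-2X/6-311+G(d,p), 32.9 kcal/mol at M06-2X/def2-TZVP, 27.5 kcal/mol at PBE0-D3(BJ)/def2-SVP and 32.3 kcal/mol at ωB97M-V/def2-TZVP. Set against the geometry's own method, going from B3LYP-D3(BJ)/def2-SVP to PBE0-D3(BJ)/def2-SVP//B3LYP-D3(BJ)/def2-SVP, in electronic energy in the gas phase, raises the barrier, counted from the reactant at its lowest located minimum, by 4.0 kcal/mol. With another functional, going from B3LYP-D3(BJ)/def2-SVP to M06-2X/6-311+G(d,p)//B3LYP-D3(BJ)/def2-SVP, in electronic energy in the gas phase, raises the barrier, counted from the reactant at its lowest located minimum, by 8.4 kcal/mol. Finally, going from B3LYP-D3(BJ)/def2-SVP to M06-2X/def2-TZVP//B3LYP-D3(BJ)/def2-SVP, in electronic energy in the gas phase, raises the barrier, counted from the reactant at its lowest located minimum, by 9.5 kcal/mol.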